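The ethyl member: `CC[N:7]=[N+:5]=[N-:9].c1cncc(C[C:6]#[CH:2])c1>>CC[n:7]1[n:5][n:9][cH:2][c:6]1Cc1cccnc1`. The methyl member: `C[N:7]=[N+:5]=[N-:9].c1cncc(C[C:6]#[CH:2])c1>>C[n:7]1[n:5][n:9][cH:2][c:6]1Cc1cccnc1`. The two reactions shown share their class: either one, taken from left to right as drawn, is a 1,3-dipolar cycloaddition of an azide to an alkyne.

The single change: the ethyl group of the ethyl member is a methyl group in the methyl member, and in both it stands on N7. Left-hand side, each member: two molecules. One is the alkyl azide, a chain N7, N5, N9 with a formal plus on N5 and a formal minus on N9. The other is the partner both members share, a terminal alkyne: C2 carries hydrogen, C6 carries a methylene that links to a pyridine ring. Right-hand side: one molecule, a triazole, whose five-membered ring runs N7, N5, N9, C2, C6 and back to N7, with no formal charges left. Two bonds are new, the same two in both members: N7-C6 and N9-C2. Gone are the triple bond C6-C2 and the drawn cumulated double bonds N7-N5 and N5-N9; each of these atom pairs stays joined, now by a ring bond. On the left the changed group sits directly on N7, the azide end that takes on C6. On the right it sits directly on N7 again, now a ring nitrogen, and its ring neighbour C6 holds the methylene.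

Lower means further towards the negative; at 1.0 kcal/mol or less apart, two reaction energies are too close to call; a reaction energy is, for both members, the difference between the separate, relaxed molecules of the two sides, left-hand side subtracted from right-hand side; only the level changes; the reaction energies stay electronic and in the gas phase; the four numbers rest on the structures optimised at B3LYP-D3(BJ)/def2-SVP. At B3LYP-D3(BJ)/def2-SVP the ethyl member shows a reaction energy of -78.2 kcal/mol, the methyl member one of -76.7 kcal/mol; the ethyl member's reaction energy is the lower of the two, by 1.5 kcal/mol. Taken at B3LYP-D3(BJ)/def2-TZVP, the reaction energy is -69.8 kcal/mol in the ethyl member's case and -68.8 kcal/mol in the methyl member's; with a difference of 1.0 kcal/mol no lower member is named. The difference, the methyl member's reaction energy less the ethyl member's, is itself a reaction energy: that of a formal exchange, the methyl member's reaction run forwards and the ethyl member's run backwards. The ethyl member's reaction energy shifts by +8.4 kcal/mol between B3LYP-D3(BJ)/def2-SVP and B3LYP-D3(BJ)/def2-TZVP; the methyl member's shifts by +7.9 kcal/mol: the difference goes from +1.5 kcal/mol to +1.0 kcal/mol, a change of 0.5 kcal/mol. The count for this class covers 420 pairs built from 327 reactions: a pair's difference changes by a median of 0.5 kcal/mol, against 8.3 kcal/mol for a reaction energy alone, both as sizes; in eight pairs out of ten the change is 0.9 kcal/mol or less; a lower member is named at B3LYP-D3(BJ)/def2-SVP in 264 pairs; at B3LYP-D3(BJ)/def2-TZVP that member stays lower in 236, gives way in none, and the call is too close in 28; this pair is part of that count. For one more pair from the class, take the difference as it stands at B3LYP-D3(BJ)/def2-SVP and use that value at B3LYP-D3(BJ)/def2-TZVP: eight pairs out of ten stay within 0.9 kcal/mol; of the 264 ranked pairs the ranking survives in 236; single reaction energies are shifted at least twice as much, 8.3 kcal/mol against 0.5 kcal/mol in the median; the counts compare one setting with the other and give no verdict on either level. Held against that rule, this pair's difference changes by 0.5 kcal/mol, within the rule's 0.9 kcal/mol; and a ranking is possible at B3LYP-D3(BJ)/def2-SVP (the ethyl member lower) but not at B3LYP-D3(BJ)/def2-TZVP.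

How often such an estimate holds was counted on some computed cases of the class; for further cases it may hold less often.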